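Let us start with what the forecaster could see, and what not. It had the drawn reaction, `N[C:6]1(O)[C:9](=O)[O:3][CH2:5]1>>N[C:6](O)=[CH2:5].O=[C:9]=[O:3]`, the list of bonds that change, and the level and medium. It had no number from the calculation.

We read the drawing ourselves. The reactant `N[C:6]1(O)[CH2:5][O:3][C:9]1=O` is a four-membered ring made of C6, C9, O3 and C5. C6 carries an amino group and a hydroxyl group, C9 carries the carbonyl oxygen, and C5 is a methylene. C6-C9 breaks and C5-O3 breaks. What remains is the alkene `C=C(N)O` and carbon dioxide, `O=C=O`. No new bond appears between atoms that were apart.

Now the forecast. The forecaster reasoned that the ring would open in one event with its two cleavages unequally advanced. It argued that stretching the carbon-oxygen bond should put positive charge on C5 and negative charge on the departing carboxylate part. The forecaster thought the amino and hydroxyl groups on C6 would feed electron density toward the growing double bond, and that this should stabilise a polarised transition state. From this it expected C5-O3 to be strongly stretched at the saddle point, while C6-C9 should be elongated to a lesser degree. For the barrier, the forecaster assumed that the parent ring without substituents would be demanding to open thermally, and it expected the pair of groups on C6 to bring that value down noticeably. The forecaster judged that one bond partly cleaved and the other slightly stretched should place the transition state as central.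

We turn to the geometry. In the optimised reactant we find a C6-C9 distance of 1.55 Å at the reactant end of the path, and at the saddle point a C6-C9 distance of 1.77 Å at the transition state. On that distance, the forecast of 1.90 Å for C6-C9 came out 0.13 Å too long, which counts as a hit. The other ring bond starts with a C5-O3 distance of 1.47 Å at the reactant end of the path and reaches a C5-O3 distance of 2.11 Å at the transition state. The forecast of 2.10 Å for C5-O3 came out 0.01 Å too short, which counts as a hit. The reacting atoms form a ring of four atoms there, and the saddle point carries a single imaginary frequency of 872i cm-1.

Lengths alone do not tell us how much bonding is left, so we need a definition on the board: by bond order is meant the Wiberg bond order in the IAO basis, by charge the IAO charge. With that in hand, the bond order of C5-O3 at the transition state, 0.25, is smaller than that of C6-C9, 0.53. Expressed as progress, C6-C9 has made 40% of its change in bond order at the transition state, and C5-O3 has made 73% of its change in bond order. The two bonds that stay show C6-C5 with a bond order of 1.21 and C9-O3 with a bond order of 1.48. For the pair of cleavages, on average the two breaking bonds stand at 56% of their change in bond order. Where along the path does that put the saddle point? Here the blind forecast that the transition state would be central holds: the transition state is central.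

Now the energy. Our convention, stated once: the level is B3LYP-D3(BJ)/def2-SVP in the gas phase and the energies are given in electronic energy, unless something else is named; a barrier is counted from the minimum at the reactant end of the path. The path ends with a reaction energy of -24.4 kcal/mol in electronic energy between the minima at the two ends of the path at B3LYP-D3(BJ)/def2-SVP in the gas phase. Single points on the same geometries give a barrier in electronic energy above the minimum at the reactant end of the path at M06-2X/def2-TZVP//B3LYP-D3(BJ)/def2-SVP in the gas phase that comes to 45.3 kcal/mol. Beside it we write a barrier in electronic energy above the minimum at the reactant end of the path at ωB97M-V/def2-TZVP//B3LYP-D3(BJ)/def2-SVP in the gas phase that comes to 44.2 kcal/mol. The optimisation itself yields a barrier in electronic energy above the minimum at the reactant end of the path at B3LYP-D3(BJ)/def2-SVP in the gas phase that comes to 39.9 kcal/mol. Against this number, the blind forecast of 33.0 kcal/mol for the barrier in electronic energy above the minimum at the reactant end of the path at B3LYP-D3(BJ)/def2-SVP in the gas phase came out 6.9 kcal/mol too low.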